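Could you walk me through this step, `C[C:4]1=[CH:6][CH2:1][CH:10]=[C:8](c2ccccc2Cl)[CH2:3]1>>C[c:4]1[cH:6][cH:1][cH:10][c:8](-c2ccccc2Cl)[cH:3]1.[H][H]`: which bonds change, and how high is its barrier in different surroundings?

Start with the bonds that have to be made and broken. H1-H3 forms, and it is the one new bond of the step. H1-C1 breaks and C3-H3 breaks, and these two bonds supply the hydrogens for it.

Now look at where those atoms sit in the reactant. The ring has six carbons, and C1 and C3 are its two methylene carbons, each with two hydrogens. They stand across the ring from each other: C6 and C4 lie between them on one side, C10 and C8 on the other. The remaining four ring carbons make up the two double bonds as drawn, C6-C4 and C8-C10. C4 bears the methyl group, and C8 bears the chlorophenyl group, whose chlorine stands on the ring carbon next to the point of attachment. C6 and C10 carry one hydrogen each.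

Take H1 from C1 and H3 from C3, and each of those two carbons keeps one hydrogen. Every ring carbon is then joined to three neighbours, and the ring as drawn in the product is a benzene ring. C1-C6, C1-C10, C4-C3 and C3-C8 are single bonds in the reactant and gain double-bond character. C6-C4 and C8-C10 end up as ring bonds of that benzene ring, alongside the other four. The methyl and chlorophenyl groups stay on C4 and C8, with C3 between them. What leaves is one molecule of dihydrogen, `[H][H]`, and what stays is `Cc1cccc(-c2ccccc2Cl)c1`. One saddle point joins the reactant to these two products, and your question is how high it stands.

Energies are electronic, at B3LYP-D3(BJ)/def2-SVP; the barrier is counted from the minimum at the reactant end of the path; each number in a solvent rests on single points at the gas-phase geometries and is set against the gas phase; 0.5 kcal/mol or less counts as about the same. For this step the calculation gives a barrier of 45.5 kcal/mol in the gas phase. H1 and H3 start on different carbons, C1 and C3, and end bonded to each other. For acetonitrile, the conductor-like model lowers the barrier by 0.5 kcal/mol; SMD lowers it by 0.2 kcal/mol: both count as about the same as in the gas phase. C4 and C8, which carry the two groups, bear no hydrogen in the reactant. For toluene, the conductor-like model lowers the barrier by 0.2 kcal/mol; SMD raises it by 0.1 kcal/mol: both count as about the same as in the gas phase. Acetonitrile and toluene leave the barrier about where the other does, 0.3 kcal/mol apart, both in the conductor-like model. C1 and C3 are the two ring atoms that give up a hydrogen. Charges are IAO charges. The named atoms are the ring carbons C1, C3, C4, C6, C8 and C10 with H1 and H3, and the bonds that change at them are H1-H3, H1-C1, C3-H3, C1-C6, C1-C10, C4-C3, C3-C8, C6-C4 and C8-C10. At the transition state the named atoms bear 0.35 e less charge, signs aside, than at the reactant end of the path. Take 100 steps computed alike whose named atoms bear over 0.10 e less charge, signs aside, at the transition state: acetonitrile in the conductor-like model lowers the barrier in 31 of them, leaves it about the same in 35 and raises it in 34; this step is among the 35 with about the same barrier; in SMD acetonitrile leaves this step's barrier about the same.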